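`FC(F)(F)c1cccc([CH2:2][C:5]Cl)c1`

The reacting atoms of this step are two neighbouring carbons in the side chain of a benzene ring: C2 is bonded directly to the ring, C5 bears a chlorine atom, and a trifluoromethyl group stands on the ring meta to that side chain. The reaction as drawn is `FC(F)(F)c1cccc([CH2:2][C:5]Cl)c1>>FC(F)(F)c1cccc(/[CH:2]=[CH:5]/Cl)c1`. As drawn, from left to right, this step is a 1,2-shift of hydrogen in a singlet carbene. The molecule on the left is the carbene itself, and its carbene centre is C5, which has two bonds as drawn and carries no hydrogen. C2 on that side is a methylene carbon with two hydrogens, and H2 is one of them. The molecule on the right is an alkene that bears the aryl ring at C2 and the chlorine at C5, drawn with these two groups trans to each other. Each side holds one molecule, and the two are isomers with the same atoms. H2-C5 is the new bond on the product side, and it gives C5 the hydrogen that it lacks on the left. H2-C2 breaks, and on the product side C2 carries one hydrogen. C2-C5, drawn single on the left, rises to a double bond on the right. In this class one molecule becomes another; each reaction energy is the difference between the reactant and the product, each at its lowest located minimum: what the product side has, less what the reactant side has; energies, geometries and harmonic frequencies alike come from B3LYP-D3(BJ)/def2-SVP, gas phase. The correction of this step is +1.6 kcal/mol: its reaction energy is -64.0 kcal/mol in electronic energy and -62.4 kcal/mol with zero-point energy. The correction is a change in zero-point energy, the energy that every vibration keeps even at absolute zero: no molecule is gained or lost here, so the correction reflects stiffer or softer vibrations, not more or fewer of them. Over all 14,077 computed steps in which one molecule becomes another, whatever their class, none larger than 26 non-hydrogen atoms, the middle one of the corrections is 0.0 kcal/mol; four in five stay between -0.9 kcal/mol and +1.8 kcal/mol; a step of an unknown class can go by its electronic reaction energy alone, give or take 1.8 kcal/mol. +1.6 kcal/mol is the median correction of 117 counted steps of this one class; four in five of them lie from +0.8 kcal/mol to +2.0 kcal/mol; this step's own correction lies inside that range. The finer rule puts the reaction energy with zero-point energy of a further step of the class at its electronic reaction energy plus 1.6 kcal/mol, margin 0.8 kcal/mol (how far that range reaches from its median); both margins are on the correction between the two kinds of energy, neither on the level's own error. Here the rule by the count of molecules leaves -64.0 kcal/mol as it stands, and the calculation gives -62.4 kcal/mol: a gap of 1.6 kcal/mol, inside that rule's margin of 1.8 kcal/mol. The class's rule on this step: -64.0 kcal/mol plus 1.6 kcal/mol gives -62.4 kcal/mol, which is the computed value to the tenth; the nearer estimate is the class's.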